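How far along its path does the saddle point lie in this step, `CO[C:5]1=[CH:1][C@@H:2](Cc2ccccc2)[C:9]1=O>>CO[C:5](/[CH:1]=[CH:2]/Cc1ccccc1)=[C:9]=O`, and where does that stand among steps of its kind?

Start with the bonds that have to be made and broken. C9-C2 breaks, and it is the one bond that goes altogether. No pair of atoms that stands apart on the left is joined by a new bond on the right. C9-C5 rises to a double bond, C1-C2 rises to a double bond, and C5-C1 drops to a single bond. The step drawn here, read from left to right, is an electrocyclic ring opening of a cyclobutenone to a vinylketene.

Now read the two molecules atom by atom. The reactant is a four-membered carbocycle that holds one carbon-carbon double bond and one ketone group. Walk round it from the ketone carbon. C9 bears the carbonyl oxygen and is joined to C5 and to C2. C5 bears a methoxy group and is double-bonded to C1. C1 carries one hydrogen, and its other neighbours are C5 and C2. C2 carries one hydrogen and a benzyl group, and it is the one stereocentre drawn. The two groups therefore flank the carbonyl: the methoxy group sits on the alkene carbon on one side of C9, the benzyl group on the saturated carbon on the other side.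

The product is an open chain. C9 now has two neighbours, C5 and its oxygen, with a double bond to each, and this is the ketene unit. C5 keeps the methoxy group and carries C1 through a single bond. C1-C2 is the alkene of the product, with one hydrogen on each end, and it is drawn trans, with C5 on one end and the methylene of the benzyl group on the other. C2 is no longer a stereocentre. The phenyl ring, that methylene and the methyl of the methoxy group appear in no bond change as drawn. Nothing leaves and nothing joins, so reactant and product are isomers.

A bond's progress is the share made of its change in Wiberg bond order from end to end of the path; the energies, electronic, in the gas phase, at B3LYP-D3(BJ)/def2-SVP, count from the minimum at the reactant end of the path. The step has a barrier of 30.0 kcal/mol and a reaction energy of +11.5 kcal/mol. The saddle point has C9-C2 at 2.21 Å (bond order 0.38). 63%: so far the breaking bond has come at the saddle point; over 632 steps of the class, computed alike, the median is 59%, and the middle eight tenths run from 56% to 63%: this step lies at the upper edge of that span, within a point of its end. Cut in two at their median reaction energy, -1.5 kcal/mol, these steps part so: the half with the lower reaction energies has its saddle points at a median of 58%, the other half at 60%: in this class the bonds have come less far at the saddle points of the steps with the lower reaction energies; this step is of the half with the higher reaction energies. Three classes computed alike, in the order of their median reaction energies, each with that median and with the median of how far the bonds have come at its saddle points: a retro-Diels-Alder loss of dinitrogen from a 3,6-dihydropyridazine to a diene, 274 steps: -31.5 kcal/mol, 38%; a retro-Diels-Alder loss of an alkene from a bicyclooctadiene to an arene, 43 steps: -10.3 kcal/mol, 50%; this step's class, 632 steps: -1.5 kcal/mol, 59%. Within 4 points of the median of this step's class: there lie eight of ten or more of its steps, and so much a next step of the class has to allow for; less far the lower that next step's reaction energy.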